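Read the drawn structures: `c1c(cccc1)NC(OC[C:1](C(c1ccc2c(ccc(N(C)C)c2)c1)=O)=[CH2:8])=O.C[C:3](C)C>>c1c2c(ccc(c2)N(C)C)cc(c1)C(=O)[C:1]([CH2:8][C:3](C)(C)C)COC(=O)Nc1ccccc1`

C8 is the methylene carbon of the alkene and carries two hydrogens. C1, the other alkene carbon, carries two groups. One is a ketone carbonyl group, whose carbon joins a naphthalene ring bearing a dimethylamino group. The other is a methylene group bonded to the oxygen of a phenylcarbamate. C3 is the radical carbon of the tert-butyl radical and bears three methyl groups.

The change drawn is an addition of a carbon radical to the unsubstituted end of an alkene that bears a carbonyl group.

Which bonds change? C8-C3 forms. C8-C1 falls to a single bond. In the product C1 is the radical carbon, next to the carbonyl group, and C8 links it to the new tert-butyl group.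

How far apart are C8 and C3 at the transition state, and how does C8-C1 compare there with its length on either side? The substrate has C8-C1 at 1.32 Å at the reactant end. Between the two partners, the calculation yields a C8-C3 separation of 2.45 Å at the saddle point, and the alkene bond shows C8-C1 measuring 1.35 Å at the saddle. The other side of the reaction has C8-C1 at 1.49 Å at the path's product end and C8-C3 measuring 1.55 Å at the path's product end.

How much energy does this step need? OrbMol v2 (a neural network potential) provided geometries and energies. For the energies here, the scale is gas-phase electronic energy, from the complex of both partners. The step has a 7.5 kcal/mol barrier. A single arrangement and conformer of the partners was followed, and a lower one may exist.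

And the energy of the product side? Computed for this step is a reaction energy that comes to -27.3 kcal/mol from the first minimum to the last. The potential was fitted to ωB97M-V/def2-TZVPD.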